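The question: how high is the barrier of the step `c1([CH:6]=[O:7])cn(N(c2ccncc2)C)cc1.[OH:8][C:1]([C@@H]1CCC[N:9]1[C:2]1=[CH:3]COCC1)=O>>N(n1cc([C@@H:6]([OH:7])[C@H:3]2COCC/[C:2]2=[N+:9]2\CCC[C@H]2[C:1]([O-:8])=O)cc1)(c1ccncc1)C`, and which numbers can carry that name? C6 is the aldehyde carbon, double-bonded to O7, and it stands on a five-membered ring whose nitrogen bears a second nitrogen with a methyl group and a pyridine ring. In the other partner, C3 is double-bonded to C2, and both belong to a six-membered ring with one oxygen in it. C2 carries N9 of the proline ring, and the carboxylic acid group, C1 with O8-H8, stands on the ring carbon next to N9. Between the two sides, C6-C3 forms, H8-O8 breaks and O7-H8 forms. C2-C3 drops to a single bond, N9-C2 rises to a double bond and C6-O7 becomes single. The product carries a positive charge on N9 and a negative charge on O8. In kind, the step is an addition of a proline enamine to an aldehyde.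

How high is the saddle point, does its number stay the same when the kind of energy changes, and what becomes of it when the zero moves? For the answer, barriers start from the separate molecules, as gas-phase electronic energy, unless noted. The origin of both geometries and energies is OrbMol v2, a neural network potential. The step has a 3.3 kcal/mol barrier in electronic energy above the separated molecules. The barrier comes from a single starting conformer.

What does the kind of energy do to this number? The treatment of low modes after Grimme gives each vibration an entropy between that of a harmonic oscillator and that of a free rotor, closer to the rotor the softer the vibration, while zero-point energy and enthalpy stay harmonic. Between the two kinds, free energy (1 atm, 298 K, Grimme's treatment of low modes) in place of electronic energy raises the barrier counted from the isolated molecules by 15.3 kcal/mol. The result is an 18.6 kcal/mol barrier in free energy above the separate molecules.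

From where is the barrier counted? Two partners offer two zeros, and the second belongs to the pair as one minimum. Here the step has a 17.4 kcal/mol barrier in electronic energy above the complex of the two partners. Counting from the partners' complex instead of the isolated molecules adds 14.1 kcal/mol to the electronic barrier. The same saddle point also carries an 18.1 kcal/mol barrier in free energy above the partners' complex.

Where does the step lead? The step has a 2.3 kcal/mol reaction energy in electronic energy from start to end of the path (a count that starts at the reactant complex). The potential imitates ωB97M-V/def2-TZVPD. A fit to DFT on like steps lowered the energy of the saddle point by three tenths of a kcal/mol. The electronic energies include no zero-point energy, while a hydrogen moves in this step.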